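Note to self: one saddle point, several barriers. The reaction as drawn: `O=C[C:3]([CH:6]=[CH2:1])=[CH2:4].c1cc(C[CH:8]=[O:2])ccn1>>O=C[C:3]1=[CH:6][CH2:1][C@H:8](Cc2ccncc2)[O:2][CH2:4]1`. In the first molecule C3 carries a formyl group and sits next to C4 and C6, with C4 and C1 as methylene ends. In the second molecule C8 is the aldehyde carbon, double-bonded to O2, and a methylene group joins it to the pyridine ring. Two bonds form, C1-C8 and C4-O2. C3-C6 rises to a double bond. C1-C6 drops to a single bond, C3-C4 drops to a single bond, and C8-O2 drops to a single bond. As drawn, from left to right, this step is a hetero-Diels-Alder reaction of a diene with a heterodienophile. At the transition state the reacting atoms form a ring of six atoms, and this path is the exo one.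

The forecaster reasoned that the formyl group would drain electron density from the diene. The forecaster judged the aldehyde a sluggish partner. Neither molecule should activate the other strongly, so the barrier should lie above that of a plain carbon-carbon case. The forecaster reasoned that two pi bonds would be traded for two sigma bonds, so the reaction should release energy. The carbonyl pi bond given up should trim that gain against an all-carbon case.

One convention from here on: energies are given in electronic energy at ωB97M-V/def2-TZVP//B3LYP-D3(BJ)/def2-SVP in the gas phase and a barrier is counted from the separated molecules, unless something else is named. The calculation gives this step a barrier of 20.6 kcal/mol in electronic energy above the separated molecules at ωB97M-V/def2-TZVP//B3LYP-D3(BJ)/def2-SVP in the gas phase. The blind forecast of 27.0 kcal/mol for the barrier in electronic energy above the separated molecules at ωB97M-V/def2-TZVP//B3LYP-D3(BJ)/def2-SVP in the gas phase lies 6.4 kcal/mol over the calculated value.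

Now the kinds of energy. The zero-point correction comes first, and the step shows a barrier of 22.9 kcal/mol in electronic energy with zero-point energy above the separated molecules at ωB97M-V/def2-TZVP//B3LYP-D3(BJ)/def2-SVP in the gas phase. Next comes a barrier of 21.9 kcal/mol in enthalpy above the separated molecules at ωB97M-V/def2-TZVP//B3LYP-D3(BJ)/def2-SVP in the gas phase. Passing to free energy, the step has a barrier of 36.7 kcal/mol in free energy (harmonic, 1 atm) above the separated molecules at ωB97M-V/def2-TZVP//B3LYP-D3(BJ)/def2-SVP in the gas phase. Low modes after Grimme: each vibration's entropy lies between that of a harmonic oscillator and that of a free rotor, the softer the vibration the closer to the rotor, while zero-point energy and enthalpy stay harmonic. That treatment yields a barrier of 37.4 kcal/mol in free energy (low modes after Grimme, 1 atm) above the separated molecules at ωB97M-V/def2-TZVP//B3LYP-D3(BJ)/def2-SVP in the gas phase. The standard state is the remaining choice. The harmonic treatment then has a barrier of 34.8 kcal/mol in free energy (harmonic, 1 M) above the separated molecules at ωB97M-V/def2-TZVP//B3LYP-D3(BJ)/def2-SVP in the gas phase. The Grimme treatment has a barrier of 35.5 kcal/mol in free energy (low modes after Grimme, 1 M) above the separated molecules at ωB97M-V/def2-TZVP//B3LYP-D3(BJ)/def2-SVP in the gas phase.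

Back to bare electronic energy, on the same geometries: the barrier in electronic energy above the separated molecules in the gas phase, always with the saddle point and the minima on both sides as optimised at B3LYP-D3(BJ)/def2-SVP, comes to 15.0 kcal/mol at B3LYP-D3(BJ)/def2-SVP, 16.6 kcal/mol at M06-2X/6-31G(d), 20.3 kcal/mol at M06-2X/def2-TZVP, 18.4 kcal/mol at ωB97X-D/def2-SVP and 20.6 kcal/mol at ωB97M-V/def2-TZVP. Taken one at a time, from B3LYP-D3(BJ)/def2-SVP to M06-2X/6-31G(d)//B3LYP-D3(BJ)/def2-SVP the barrier, counted from the separated molecules, rises by 1.6 kcal/mol; both barriers are in electronic energy in the gas phase. From B3LYP-D3(BJ)/def2-SVP to M06-2X/def2-TZVP//B3LYP-D3(BJ)/def2-SVP the barrier, counted from the separated molecules, rises by 5.3 kcal/mol; both barriers are in electronic energy in the gas phase. From B3LYP-D3(BJ)/def2-SVP to ωB97X-D/def2-SVP//B3LYP-D3(BJ)/def2-SVP the barrier, counted from the separated molecules, rises by 3.4 kcal/mol; both barriers are in electronic energy in the gas phase.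

Last, the medium. For the first solvent, at B3LYP-D3(BJ)/def2-SVP, in electronic energy, a conductor-like polarizable continuum model of acetonitrile in place of the gas phase raises the barrier, counted from the separated molecules, by 2.1 kcal/mol, and at B3LYP-D3(BJ)/def2-SVP, in electronic energy, the SMD (solvation model based on density) continuum model of acetonitrile in place of the gas phase raises the barrier, counted from the separated molecules, by 1.6 kcal/mol. For the second solvent, at B3LYP-D3(BJ)/def2-SVP, in electronic energy, a conductor-like polarizable continuum model of toluene in place of the gas phase raises the barrier, counted from the separated molecules, by 1.1 kcal/mol, and at B3LYP-D3(BJ)/def2-SVP, in electronic energy, the SMD (solvation model based on density) continuum model of toluene in place of the gas phase moves the barrier, counted from the separated molecules, by 0.9 kcal/mol: the two values count as about the same.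

Now where the step leads. The path ends with a -22.4 kcal/mol reaction energy in electronic energy between the minima at the two ends of the path at B3LYP-D3(BJ)/def2-SVP in the gas phase. Its minima also show a -24.1 kcal/mol reaction energy in electronic energy between the minima at the two ends of the path at ωB97M-V/def2-TZVP//B3LYP-D3(BJ)/def2-SVP in the gas phase. The calculation finds a -33.0 kcal/mol reaction energy in electronic energy between the separate, relaxed molecules of the two sides at ωB97M-V/def2-TZVP//B3LYP-D3(BJ)/def2-SVP in the gas phase. The blind forecast of -22.0 kcal/mol for the reaction energy in electronic energy between the separate, relaxed molecules of the two sides at ωB97M-V/def2-TZVP//B3LYP-D3(BJ)/def2-SVP in the gas phase lies 11.0 kcal/mol over the calculated value.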